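Let us start with what is on the board. The reactant is `CS/[CH:4]=[CH:8]/[CH2:9][O:2][CH:1]=[CH2:5]`. A vinyl group, C5 and C1, hangs on the oxygen O2. On the other side of O2 sits the methylene C9, then the double bond from C8 to C4. C4 carries a methylthio group, and that is the only substituent on any of the reacting atoms. The product is `CS[C@H:4]([CH2:5][CH:1]=[O:2])[CH:8]=[CH2:9]`, in which C4 is a stereocentre that bears the sulfur, the new two-carbon arm to the aldehyde, and a vinyl group.

Now the bonds. C5-C4 forms and O2-C9 breaks. C1-O2 rises to a double bond, and so does C9-C8. C5-C1 drops to a single bond, and C8-C4 does likewise. The six reacting atoms form a ring of six at the transition state, and its shape is a chair.

What would we say from the drawing alone? The forecaster reasoned that this is a sigmatropic shift of an allyl vinyl ether through one cyclic saddle point, so it expected no intermediate and a path in one stage. It thought that the carbon-oxygen bond should loosen while the carbon-carbon contact would still be long, since the break would leave allyl-like character on one fragment and oxyallyl-like character on the other. The forecaster argued that sulfur on C4 should stabilise the allyl-like fragment, and that this should encourage that sequence. It expected the same stabilisation to ease the climb somewhat relative to an unsubstituted ether. The forecaster judged that the driving force from making a carbonyl would keep the transition state near the middle.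

Now we walk the path. Two conventions before any number goes on the board: unless something else is named, an energy here is an electronic energy at B3LYP-D3(BJ)/def2-SVP in the gas phase, and a barrier is counted from the minimum at the reactant end of the path. And by bond order is meant the Wiberg bond order in the IAO basis, by charge the IAO charge.

We stop on the way up and look at the two ends of the ring, the oxygen end and the carbon end: 26% into the stretch of the path in which the bonds change, the electronic energy at B3LYP-D3(BJ)/def2-SVP in the gas phase stands at 24.0 kcal/mol above the minimum at the reactant end of the path; C5-C4 is 2.54 Å long (bond order 0.14), O2-C9 is 1.82 Å long (0.58).

Where is the top of the hill from here? In the calculation, the transition state comes at 42% of the stretch of the path in which the bonds change. On that location, the blind forecast that the transition state would be central holds: judged by how far the bond changes have come, the transition state is central.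

How high is it? The climb comes out as a 27.2 kcal/mol barrier in electronic energy above the minimum at the reactant end of the path at B3LYP-D3(BJ)/def2-SVP in the gas phase. A single-point energy on the same geometries yields a 33.1 kcal/mol barrier in electronic energy above the minimum at the reactant end of the path at ωB97M-V/def2-TZVP//B3LYP-D3(BJ)/def2-SVP in the gas phase. As to the height, the blind forecast of 26.0 kcal/mol for the barrier in electronic energy above the minimum at the reactant end of the path at B3LYP-D3(BJ)/def2-SVP in the gas phase lies 1.2 kcal/mol under the calculated value and counts as a hit.

What do the two sigma bonds do relative to one another? O2-C9 is half changed at 34% of the stretch of the path in which the bonds change, and C5-C4 is half changed at 58% of that stretch. The sequence: the blind forecast that O2-C9 would change before C5-C4 along the path holds: along the path C5-C4 lags behind O2-C9.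

Next we go to the product end and look at the same two distances again: 98% into the stretch of the path in which the bonds change, the electronic energy at B3LYP-D3(BJ)/def2-SVP in the gas phase stands at 0.1 kcal/mol below the minimum at the reactant end of the path; C5-C4 is 1.65 Å long (bond order 0.91), O2-C9 is 2.48 Å long (0.03).

That leaves the form of the whole passage. The blind forecast that the path would run in one stage holds: the path has a single stage.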